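Let us read the groups around the reacting atoms in what we have drawn: `O=C1CC[N+:9](=[CH2:1])[N-:5]1.C[C:7]#[C:8]c1cccc(Cl)c1>>C[C:7]1=[C:8](c2cccc(Cl)c2)[N:5]2C(=O)CC[N:9]2[CH2:1]1`. On the left, C1 is a methylene end on N9, and N9 carries the formal plus charge. N5 carries the formal minus charge and sits next to the ring carbonyl carbon. N9 and N5 are neighbours in a five-membered ring that also holds two methylene carbons. In the alkyne, C7 carries a methyl group and C8 carries a meta-chlorinated aryl ring. Two bonds form, C1-C7 and N5-C8. C1-N9 drops to a single bond. The triple bond C7-C8 is drawn as a double bond on the right. The product is drawn with two fused five-membered rings. The step drawn here, read from left to right, is a 1,3-dipolar cycloaddition of an azomethine imine to an alkyne.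

The forecaster thought the dipole would add easily in itself, and it reasoned that the acyl group on N5 would deactivate that end. The forecaster reasoned that an alkyne substituted at both ends would add a further cost and that its aryl ring would have to twist. The forecaster expected a strongly downhill step, with two new sigma bonds bought at the price of a carbon-carbon pi bond and the dipole. The forecaster reasoned that the product would keep a double bond conjugated to the aryl ring and that this would add to the release.

Before we write an energy, we fix the convention: unless something else is named, an energy here is an electronic energy at ωB97M-V/def2-TZVP on geometries from B3LYP-D3(BJ)/def2-SVP in the gas phase and a barrier is counted from the separated molecules. How high is the saddle point? The calculation gives an 11.3 kcal/mol barrier at ωB97M-V/def2-TZVP//B3LYP-D3(BJ)/def2-SVP in the gas phase, in electronic energy, above the separated molecules. The blind forecast of 18.0 kcal/mol for the barrier in electronic energy above the separated molecules at ωB97M-V/def2-TZVP//B3LYP-D3(BJ)/def2-SVP in the gas phase turned out 6.7 kcal/mol too high.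

Now we shift the starting point of the count to the complex. The computed climb comes to a 20.3 kcal/mol barrier at ωB97M-V/def2-TZVP//B3LYP-D3(BJ)/def2-SVP in the gas phase, in electronic energy, above the complex of the two partners.

Next we hold the structures fixed and change only the level. Level after level on the same structures (the saddle point and the minima on both sides, from B3LYP-D3(BJ)/def2-SVP), the barrier in electronic energy above the separated molecules in the gas phase reads 5.9 kcal/mol at B3LYP-D3(BJ)/def2-SVP, 15.2 kcal/mol at B3LYP/6-31G(d), 5.0 kcal/mol at B3LYP-D3(BJ)/6-31G(d), 10.2 kcal/mol at B3LYP-D3(BJ)/def2-TZVP and 11.3 kcal/mol at ωB97M-V/def2-TZVP. Taking them one at a time, from B3LYP-D3(BJ)/def2-SVP to B3LYP/6-31G(d)//B3LYP-D3(BJ)/def2-SVP the barrier, counted from the separated molecules, rises by 9.3 kcal/mol; both barriers are in electronic energy in the gas phase. Next on the board, from B3LYP-D3(BJ)/def2-SVP to B3LYP-D3(BJ)/6-31G(d)//B3LYP-D3(BJ)/def2-SVP the barrier, counted from the separated molecules, moves by 0.9 kcal/mol: the two values count as about the same; both barriers are in electronic energy in the gas phase. And for the third, from B3LYP-D3(BJ)/def2-SVP to B3LYP-D3(BJ)/def2-TZVP//B3LYP-D3(BJ)/def2-SVP the barrier, counted from the separated molecules, rises by 4.3 kcal/mol; both barriers are in electronic energy in the gas phase.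

Now we follow the step to its end. The path closes with a -47.2 kcal/mol reaction energy at ωB97M-V/def2-TZVP//B3LYP-D3(BJ)/def2-SVP in the gas phase, in electronic energy, between the minima at the two ends of the path. The geometry's own level has a -46.6 kcal/mol reaction energy at B3LYP-D3(BJ)/def2-SVP in the gas phase, in electronic energy, between the minima at the two ends of the path. The full balance stands at a -56.2 kcal/mol reaction energy at ωB97M-V/def2-TZVP//B3LYP-D3(BJ)/def2-SVP in the gas phase, in electronic energy, between the separate, relaxed molecules of the two sides. The blind forecast of -46.0 kcal/mol for the reaction energy in electronic energy between the separate, relaxed molecules of the two sides at ωB97M-V/def2-TZVP//B3LYP-D3(BJ)/def2-SVP in the gas phase turned out 10.2 kcal/mol too high.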